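Two drawings open the account: `C[C:10](CC[NH:7][NH2:4])=[O:9]>>[H]/[N:4]=[N:7]/CC[CH:10](C)[OH:9]` is the first reaction, and `C/[N:12]=[C:3](\O)[CH:5]=[C:2](C)C>>C[N:12]1[C:2](C)(C)[CH:5]=[C:3]1O` is the second reaction. Of the ketone that carries a hydrazine group and hands hydrogens to its own carbonyl group, and the open-chain imidic acid that closes a four-membered ring through its nitrogen, which has the higher barrier, in electronic energy and in free energy, and how wide is the gap in each?

The reactant of the first reaction, `C[C:10](=[O:9])CC[NH:7][NH2:4]`, is an open chain with a ketone near one end and a hydrazine group at the other. Reading along the chain, a methyl group stands on the carbonyl carbon C10, and C10 carries O9 through a double bond. Two methylene groups then lead to N7, and N7 is joined to N4 by a single bond. N7 carries one hydrogen, H7, and N4 carries two, one of them H4. The drawn molecule has ten bonds to hydrogen: three on the methyl group, two on each methylene group, one on N7 and two on N4.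

Two of these ten bonds break in this step: N7-H7 and N4-H4. Two bonds to the same hydrogens form: C10-H7 and O9-H4. H7 crosses from nitrogen to the carbonyl carbon, and H4 crosses from nitrogen to the carbonyl oxygen. N7-N4 rises to a double bond, and C10-O9 drops to a single bond. At the transition state the reacting atoms form a ring of six atoms: C10, O9, H4, N4, N7 and H7.

The product, `[H]/[N:4]=[N:7]/CC[CH:10](C)[OH:9]`, keeps the carbon chain whole. Where the ketone stood there is now a secondary alcohol: C10 bears a hydroxyl group, its methyl group, the chain and the former H7. Where the hydrazine group stood there is now a diazene: N7 and N4 share a double bond, N7 stays on the chain, and N4 keeps one hydrogen. Every atom of the reactant is still there. The two hydrogens have crossed from one end of the chain to the other, and both functional groups have changed their nature.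

The reactant of the second reaction, `C/[N:12]=[C:3](\O)[CH:5]=[C:2](C)C`, is an open chain too, with eight heavy atoms where the hydrazine ketone has seven. N12 carries a methyl group and stands in a double bond to C3. C3 carries a hydroxyl group and a single bond to C5. C5 bears one hydrogen and stands in a double bond to C2, and C2 closes the chain with two methyl groups. The four atoms N12, C3, C5 and C2 thus make a row of double, single and double bonds in turn. Its bonds to hydrogen number eleven: three on the methyl group at nitrogen, one on oxygen, one on C5 and six on the two methyl groups at C2.

One bond forms here, C2-N12, and it joins the two ends of that row. C2-C5 drops to a single bond, C3-N12 drops to a single bond, and C3-C5 rises to a double bond. At the transition state the reacting atoms form a ring of four atoms: N12, C3, C5 and C2. Every hydrogen stays where it was drawn: the hydroxyl group remains on C3, and C5 keeps its one hydrogen.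

The product, `C[N:12]1[C:3](O)=[CH:5][C:2]1(C)C`, is a four-membered ring of one nitrogen and three carbons. N12 keeps its methyl group and now has three single bonds to carbon. C2 keeps both methyl groups and has four single bonds. C3 and C5 share the one double bond of the ring, and C3 still bears the hydroxyl group. What was an open chain with two double bonds has become a ring with one.

Both drawings show one molecule turning into an isomer of itself, with no atom leaving and none arriving. Both also show a ring of reacting atoms at the transition state, of six atoms in the one step and of four in the other. Read across the two drawings, in the first reaction a hydrogen is among the atoms whose bonds form or break, in the second reaction none is; both start from one molecule and end as one; the two are paired because their electronic barriers lie within 5.0 kcal/mol, their heavy atoms within three, they share no molecule and are not of one class.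

Each drawing also has features of its own. The one chain bears a ketone and two neighbouring nitrogens, and the other bears a hydroxyl group on a carbon doubly bonded to its one nitrogen. The one product is still an open chain with a bond between two nitrogens, and the other is a ring with gem-dimethyl substitution next to nitrogen.

Each barrier is counted from the minimum at the reactant end of the path; all stand at ωB97M-V/def2-TZVP on geometries from B3LYP-D3(BJ)/def2-SVP in the gas phase. Temperature 298.15 K; zero-point and thermal terms from a frequency calculation at B3LYP-D3(BJ)/def2-SVP.

From electronic energy to free energy, the first reaction's barrier in kcal/mol reads 51.1 (electronic energy), 47.5 (zero-point energy added), 46.3 (enthalpy), 49.8 (free energy, harmonic, 1 atm), 49.1 (free energy, low modes after Grimme, 1 M).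

From electronic energy to free energy, the second reaction's barrier in kcal/mol reads 46.1 (electronic energy), 45.0 (zero-point energy added), 44.4 (enthalpy), 47.8 (free energy, harmonic, 1 atm), 46.6 (free energy, low modes after Grimme, 1 M).

Moving the standard state from 1 atm to 1 M leaves both free-energy barriers as they are: in each reaction one species goes in and one saddle point comes out. The low modes' treatment after Grimme moves the first reaction's barrier by about -0.7 and the second's by about -1.3 kcal/mol in the last step, apart from the standard state.

The first reaction's barrier is the higher in both: by 5.0 kcal/mol in electronic energy and by 2.5 kcal/mol in free energy (low modes after Grimme, 1 M), a gap narrower by 2.5 kcal/mol. Zero-point energy changes the first reaction's barrier less the second's by -2.5, the step to enthalpy by -0.6, the step to free energy by +0.1 and the last step by +0.5 kcal/mol: -2.5 kcal/mol in all, from +5.0 kcal/mol in electronic energy to +2.5 kcal/mol in free energy (low modes after Grimme, 1 M); a plus raises the first reaction's barrier against the second's. Of the four steps zero-point energy moves the gap most; among pairs of this kind (a hydrogen at the changing bonds in one reaction alone; both from one molecule to one) drawn as this one is, computed alike, in which one step leads at all, it is that step in 74 of every 100. With zero-point energy the first reaction's barrier changes by -3.6 and the second reaction's by -1.1 kcal/mol: the lower step, by 2.5 kcal/mol, is the first reaction's.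

N7-H7 sits in the hydrazine group, on the nitrogen joined to the carbon chain, and its neighbour N4 bears the other hydrogen that crosses to the ketone end.

Counted over both drawings and both saddle points, above 2,500 cm-1 the first reaction has ten modes in the reactant and eight at the saddle point, the second eleven and eleven; in both the first count equals the number of bonds to hydrogen atoms; the first reaction has two such modes fewer at its saddle point and two bonds to hydrogen that break, N7-H7 and N4-H4; the second reaction has none fewer and none that breaks.

Shared out over the stretches of the bonds to hydrogen and everything else, the first reaction's zero-point step has -9.8 from the modes above 2,500 cm-1 and +6.2 kcal/mol from all other modes together, the second's 0.0 and -1.1 kcal/mol: the part of the modes above 2,500 cm-1 is the lower in the first reaction, by 9.8 kcal/mol.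

With the hydrazine ketone and the imidic acid as the pair in hand, the zero-point step is the lower where a hydrogen is among the atoms whose bonds form or break, as in 79 of 100 pairs of this kind; here every pair of the kind is counted, whichever step leads, and only the two zero-point steps are compared.

The modes above 2,500 cm-1 are the stretches of the bonds to hydrogen; in the first reaction the two bonds to hydrogen that break have no such stretch at the saddle point, and these stretches' zero-point energy comes off the barrier; of the 9.8 kcal/mol that the modes above 2,500 cm-1 put between the two zero-point steps, all other modes together take back 7.3 kcal/mol.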